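`[CH:5]#[N+:4][NH-:9].CCO[C:6](C)=[CH2:8]`

An ethoxy group and a methyl group sit on C6 of the alkene `[CH2:8]=[C:6](C)OCC`, and the other end of its double bond, C8, is a methylene end, in the step drawn as `[CH:5]#[N+:4][NH-:9].CCO[C:6](C)=[CH2:8]>>CCO[C@@:6]1(C)[CH:5]=[N:4][NH:9][CH2:8]1`. The step drawn here, read from left to right, is a 1,3-dipolar cycloaddition of a nitrile imine to an alkene. The nitrile imine `[CH:5]#[N+:4][NH-:9]` is an open chain of three heavy atoms: C5 bears one hydrogen and is triple-bonded to N4, which carries the formal positive charge, while N9 bears one hydrogen and the formal negative charge. The product `CCO[C@@:6]1(C)[CH:5]=[N:4][NH:9][CH2:8]1` is a five-membered ring of C6, C5, N4, N9 and C8, with no formal charges. Two bonds are new, C5-C6 and N9-C8, and no link between two atoms is gone. C6-C8 drops to a single bond, and C5-N4 is drawn as a double bond in the ring. C6 now carries four different substituents and is drawn with a defined configuration. The two levels differ in how the energy is computed, not in the structures: the geometries are those of B3LYP-D3(BJ)/def2-SVP; the comparison is of electronic energies in the gas phase; reaction energies are differences between the separate, relaxed molecules of the two sides. For this step the calculation gives a reaction energy of -55.8 kcal/mol at B3LYP-D3(BJ)/def2-SVP and of -49.9 kcal/mol at B3LYP-D3(BJ)/def2-TZVP; the shift is +5.9 kcal/mol. Over 323 counted steps of this class, shifts run from +5.8 kcal/mol to +9.1 kcal/mol in eight cases of ten, with a median of +6.8 kcal/mol; among those counted, this step lies inside that span. For a further step in this class, add 6.8 kcal/mol to the value at B3LYP-D3(BJ)/def2-SVP, and the result estimates that step's reaction energy at B3LYP-D3(BJ)/def2-TZVP, give or take 2.3 kcal/mol, that span's farthest reach from its median; the margin is on the shift between the two levels alone, not on how accurate either level is. For this step the rule yields -55.8 kcal/mol plus 6.8 kcal/mol, that is -49.0 kcal/mol; the value computed at B3LYP-D3(BJ)/def2-TZVP is -49.9 kcal/mol, a gap of 0.9 kcal/mol, inside the margin. This step's reaction energy is better taken from ωB97M-V/def2-TZVP, which on the same geometries gives -61.3 kcal/mol.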